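`O=C(C(F)(F)F)[C:5]#[N+:2][S-:3].C/[N:6]=[CH:1]/CCC#N`

A trifluoroacetyl group sits on C5 of `O=C(C(F)(F)F)[C:5]#[N+:2][S-:3]`, the carbon end of a chain of three atoms in which C5 is triply bonded to N2 and N2 is singly bonded to S3; the drawing places a formal positive charge on N2 and a formal negative charge on S3. A methyl group sits on N6 of `C/[N:6]=[CH:1]/CCC#N`, and a cyanoethyl chain and a hydrogen sit on C1, the two reacting atoms being joined by a double bond. The methyl group and the cyanoethyl chain are drawn on opposite sides of that double bond. The product side holds one molecule, `C[N:6]1[S:3][N:2]=[C:5](C(=O)C(F)(F)F)[C@@H:1]1CCC#N`. As drawn, from left to right, this step is a 1,3-dipolar cycloaddition of a nitrile sulfide to an imine. This way round is one of two ways in which these two partners could add; calculation alone does not settle which way such partners take in an experiment. Two bonds are new on the product side: C5-C1 forms between the carbon bearing the trifluoroacetyl group and the imine carbon, and S3-N6 forms between the sulfur end and the imine nitrogen. These new bonds close a five-membered ring. No pair of atoms bonded on the reactant side comes apart. C1-N6 drops to a single bond. C5-N2, triple on the reactant side, is drawn double on the product side. The formal charges on N2 and S3 are gone, and the product is drawn with none. S3, a terminal atom on the reactant side, is a ring member on the product side. C1 is a stereocentre in the product, drawn in one configuration, whereas neither reactant has a stereocentre. For both reaction energies the reactant side's energy is taken off the product side's: a difference between the separate, relaxed molecules of the two sides; the geometries, the harmonic frequencies and the energies all come from one level, B3LYP-D3(BJ)/def2-SVP in the gas phase; throughout this class two molecules become one; free energies are for ideal gases at 298.15 K, each species at 1 atm. In electronic energy the reaction energy is -35.3 kcal/mol, in free energy -16.7 kcal/mol: this step's correction comes to +18.6 kcal/mol. +16.0 kcal/mol is the entropy term by itself: two freely moving molecules have become one, which trades translation and rotation for vibration; the remaining +2.6 kcal/mol of the correction comes from zero-point energy and thermal enthalpy. For the 22,021 computed steps of whatever class in which two molecules become one, the largest with 28 non-hydrogen atoms, the median correction is +18.1 kcal/mol, four in five from +16.1 kcal/mol to +19.7 kcal/mol; so a step of no known class is estimated by its electronic reaction energy plus 18.1 kcal/mol, with 2.0 kcal/mol as the margin. The margin is too narrow for some kinds of joining, though, whose correction is only about 15 kcal/mol. For the 69 steps counted in this class alone the correction has a median of +17.5 kcal/mol and spans +15.9 kcal/mol to +18.8 kcal/mol in four cases of five; this step lies inside that range. On a further step of the class the estimate of the reaction energy in free energy is its electronic reaction energy plus 17.5 kcal/mol, give or take 1.6 kcal/mol, as far as that range reaches from the median; such a margin covers the correction alone and says nothing of how accurate either reaction energy is. This step by the coarser rule: -17.2 kcal/mol, against -16.7 kcal/mol from the calculation, a gap of 0.5 kcal/mol, inside that rule's margin of 2.0 kcal/mol. With the class known, -35.3 kcal/mol plus 17.5 kcal/mol comes to -17.8 kcal/mol, which leaves 1.1 kcal/mol to the computed -16.7 kcal/mol, inside the class's margin of 1.6 kcal/mol; of the two the rule by the count of molecules lands nearer. B3LYP-D3(BJ)/def2-SVP puts this step's electronic reaction energy too high: on the same geometries ωB97M-V/def2-TZVP gives -46.7 kcal/mol.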